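`C[C:3]1=[C:9](C(F)(F)F)[C:1](=[O:7])[C:8](=[O:6])[O:2]1`

A methyl group sits on C3 and a trifluoromethyl group on C9, the two ends of the ring's carbon-carbon double bond: `C[C:3]1=[C:9](C(F)(F)F)[C:1](=[O:7])[C:8](=[O:6])[O:2]1>>C[C:3]([C:9](C(F)(F)F)=[C:1]=[O:7])=[O:2].[C-:8]#[O+:6]`. The step drawn here, read from left to right, is a loss of carbon monoxide from a furan-2,3-dione to an alpha-oxoketene. The reactant is a five-membered ring of O2, C3, C9, C1 and C8. The ring oxygen O2 joins C3 to C8, and C1 and C8 are neighbouring carbonyl carbons, bearing O7 and O6. Two bonds break, O2-C8 and C8-C1, and these are the two ring bonds of C8. C8 departs with O6 as carbon monoxide, drawn with a triple bond, a formal negative charge on C8 and a formal positive charge on O6. The open chain that remains is the alpha-oxoketene. In it, C9-C3 drops to a single bond, O2-C3 rises to a double bond and C1-C9 rises to a double bond. C1 then carries two double bonds, one to C9 and one to O7, and C3 is a ketone carbon. Each barrier stands above the reactant at its lowest located minimum; the barriers told here are electronic energies, all at B3LYP-D3(BJ)/def2-SVP; the structures are the gas-phase ones throughout, and a solvent model is laid on them in single-point calculations. This step has a barrier of 28.3 kcal/mol in the gas phase and one of 32.4 kcal/mol in a conductor-like polarizable continuum model of acetonitrile, and the shift is +4.1 kcal/mol. Looking at all 368 counted steps of this class, eight of ten shifts lie from +1.8 kcal/mol to +3.7 kcal/mol, around a median of +3.1 kcal/mol; this step, itself counted, lies above that span. For a further step that belongs to this class, add 3.1 kcal/mol to the value in the gas phase, and the result estimates that step's barrier in the conductor-like model of acetonitrile, plus or minus 1.3 kcal/mol, the farthest that the span runs from its median; no error of a continuum model is in that margin, only the spread of the shift. With this step's own numbers the rule reads 28.3 kcal/mol plus 3.1 kcal/mol, or 31.4 kcal/mol; in the conductor-like model of acetonitrile the calculation finds 32.4 kcal/mol; the two lie 1.0 kcal/mol apart, inside the margin; had nothing been added, 4.1 kcal/mol would lie between the two; the margin goes by the span's longer side, so a step past the end that lies nearer the median may still be inside it.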